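What has to be known before anything else? The structures: `c1cc(ccc1C(=O)O)COc1cccc(O)c1[CH:9]=[O:10].[C@H]1(C([OH:3])=O)[N:4]([C:8]2CCCC[CH:7]=2)CCC1>>[C@H]1(C([O-:3])=O)/[N+:4](CCC1)=[C:8]1\[C@@H:7]([C@H:9]([OH:10])c2c(cccc2O)OCc2ccc(C(O)=O)cc2)CCCC1`.

The forecaster pictured a compact cyclic arrangement in which the acid on the proline ring would hold the aldehyde in place and activate it. Where should H3 sit in that arrangement? In the gas phase charge separation should be costly, with nothing to screen it. The forecaster argued that O10 would grow strongly basic as C7 and C9 drew close and would pull H3 across. H3 should then sit near the middle between O3 and O10, slightly closer to O3. The forecaster judged that the two oxygens would have similar basicity at this point. And how high should the barrier be? The forecaster reasoned that the ortho alkoxy and ortho hydroxyl groups would donate electron density and lower the electrophilicity of the aldehyde. The forecaster argued that a weak contact from the ortho hydroxyl group to O10 would stabilise the negative charge there and would offset part of this penalty. From these reasons the forecaster inferred a figure for the barrier and a length for each of O10-H3 and H3-O3.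

What does the drawing itself settle? In the reactants H3 sits on O3; in the product it sits on O10, and O3 belongs to a carboxylate beside a positively charged N4. C9-C7 forms, O10-H3 forms and H3-O3 breaks, while C8-C7 and O10-C9 become single bonds and N4-C8 becomes a double bond. What happens here is an addition of a proline enamine to an aldehyde.

The energy is the next thing to pin down, and its terms need stating. Barriers start from the two partners' complex, as gas-phase electronic energy. Both geometries and energies come from a neural network potential, OrbMol v2.

How high is the barrier, then? The computation returns a 14.2 kcal/mol barrier for this step. The blind forecast of 13.0 kcal/mol for the barrier ended up 1.2 kcal/mol too low. The step as a whole comes with a reaction energy of -1.8 kcal/mol, between the path's two minima. The start is one located arrangement of the partners, in one conformer, which need not be the lowest.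

The geometry needs one definition of its own. Bond orders are of Wiberg's kind, computed with GFN2-xTB. What does the new carbon-carbon bond look like? The saddle point shows C9-C7 measuring 2.05 Å at the saddle and a C9-C7 bond order of 0.40, against C9-C7 at 1.58 Å at the path's end. And the neighbouring bonds? The same structure has a C8-C7 bond order of 1.36 at the saddle point, an N4-C8 bond order of 1.35 and an O10-C9 bond order of 1.38.

That leaves the proton, which has two bonds to account for. Take O10-H3. The optimised structure has an O10-H3 bond order of 0.15 and O10-H3 at 1.49 Å at the transition state, against O10-H3 at 1.00 Å at the product end of the path. The blind guess of 1.28 Å for O10-H3 in the transition state turned out 0.21 Å too short.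

Now the other side of H3. For H3-O3 the calculation yields an H3-O3 bond order of 0.69 and H3-O3 at 1.03 Å at the transition state, against H3-O3 at 0.98 Å at the path's reactant end. The blind forecast of 1.15 Å for H3-O3 at the saddle point turned out 0.12 Å too long. The potential imitates ωB97M-V in def2-TZVPD. A fit to DFT on related steps lowered the energy of the saddle point by three tenths of a kcal/mol. Zero-point energy is left out of the electronic energies, and a hydrogen moves in this step. The drawing leaves out a hydrogen bond from a hydroxyl hydrogen of the substrate to O10, present at all three points.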